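`CC(C)(C)[N+:9](=[CH2:4])[O-:8].CCO[C:6]#[CH:1]`

A tert-butyl group sits on N9 of the nitrone `CC(C)(C)[N+:9](=[CH2:4])[O-:8]`, and an ethoxy group sits on C6 of the alkyne `CCO[C:6]#[CH:1]`; the product as drawn is `CCO[C:6]1=[CH:1][CH2:4][N:9](C(C)(C)C)[O:8]1`. The step drawn here, read from left to right, is a 1,3-dipolar cycloaddition of a nitrone to an alkyne. In the nitrone, N9 carries the formal positive charge and is double-bonded to the methylene carbon C4, while O8, singly bonded to N9, carries the formal negative charge. In the alkyne, C1 is the terminal carbon and bears one hydrogen, and C6 bears the oxygen of the ethoxy group. Two bonds form: C4-C1 forms between the methylene carbon and the terminal alkyne carbon, and O8-C6 forms between the nitrone oxygen and the alkyne carbon that bears the ethoxy group. C4-N9 drops to a single bond, and C1-C6 drops to a double bond. The product as drawn is neutral, with no formal charge on N9 or O8. Its five-membered ring runs C6, C1, C4, N9, O8, and C6 in that ring bears two oxygens, O8 and the ethoxy oxygen. The barriers told here are electronic energies, all at B3LYP-D3(BJ)/def2-SVP; the zero of every barrier is the separated molecules; a solvent model enters by single points alone, on the geometries optimised in the gas phase. In the gas phase this step's barrier is 5.0 kcal/mol; in a conductor-like polarizable continuum model of toluene it is 7.5 kcal/mol, a shift of +2.5 kcal/mol with the change of medium. Across the 474 steps counted in this class, the median of the shifts is +2.1 kcal/mol, and +1.3 kcal/mol to +2.7 kcal/mol is the span of eight in ten; this step is one of the counted; it lies within that span. With a further step of the class in view, add 2.1 kcal/mol to the value in the gas phase, and the result estimates that step's barrier in the conductor-like model of toluene, plus or minus 0.8 kcal/mol, the span's greatest distance from the median; no error of a continuum model is in that margin, only the spread of the shift. Worked through for this step, 5.0 kcal/mol plus 2.1 kcal/mol equals 7.1 kcal/mol; the calculation in the conductor-like model of toluene gives 7.5 kcal/mol, so that 0.4 kcal/mol lies between the two, inside the margin; with nothing added the gap would be 2.5 kcal/mol.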